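Which bonds have to be made and broken on the way through `F[C:1]([CH:6]=[C:2]=[O:7])=[O:4].C[C:5]#[CH:8]>>C[c:5]1[o:4][c:1](F)[cH:6][c:2](=[O:7])[cH:8]1`?

The step drawn here, read from left to right, is a [4+2] cycloaddition of an alpha-oxoketene with an alkyne to a 4H-pyran-4-one.

Two bonds form: O4-C5 and C2-C8. None of the drawn connections between atoms is cut. The changes elsewhere are changes of bond multiplicity: O4-C1 drops to a single bond, C6-C2 drops to a single bond, the triple bond C5-C8 drops to a double bond, and C1-C6 rises to a double bond.

The left side holds two molecules. The ketene `F[C:1]([CH:6]=[C:2]=[O:7])=[O:4]` has two oxygens, and they differ: O4 is the carbonyl oxygen on C1, the carbon that bears the fluorine, while O7 sits on the ketene carbon C2. A hydrogen sits on C6, the carbon between C1 and C2. The alkyne `C[C:5]#[CH:8]` has the methyl group on C5 and a hydrogen on C8. O4 bonds to the methyl-bearing carbon, and C2 bonds to the hydrogen-bearing one.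

The right side holds one molecule, `Cc1cc(=O)cc(F)o1`, a six-membered ring with one oxygen among its ring atoms.

Energies, geometries and harmonic frequencies alike come from B3LYP-D3(BJ)/def2-SVP, gas phase; each reaction energy is the difference between the separate, relaxed molecules of the two sides: what the product side has, less what the reactant side has; throughout this class two molecules become one.

This step has an electronic reaction energy of -49.6 kcal/mol; with zero-point energy it stands at -44.3 kcal/mol: a correction of +5.3 kcal/mol.

The correction is a change in zero-point energy, the energy that every vibration keeps even at absolute zero: where two molecules join, part of their translation and rotation turns into new vibrations, which add to the product side's zero-point energy.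

Across all classes, over 22,029 computed steps in which two molecules become one (none larger than 28 non-hydrogen atoms), the median of the corrections is +4.5 kcal/mol and four in five fall between +3.4 kcal/mol and +5.6 kcal/mol; where no class is known, add 4.5 kcal/mol to the electronic reaction energy and keep a margin of 1.1 kcal/mol. That margin comes from the classes counted, most of them cycloadditions, and holds less often outside them.

For the 277 steps counted in this class alone the correction has a median of +5.6 kcal/mol and spans +5.1 kcal/mol to +6.2 kcal/mol in four cases of five; this step's own correction lies inside that range.

For a further step of the class: add 5.6 kcal/mol to its electronic reaction energy to obtain the one with zero-point energy; margin 0.6 kcal/mol, that range's farthest reach from its median; such a margin covers the correction alone and says nothing of how accurate either reaction energy is.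

Here the rule by the count of molecules yields -45.1 kcal/mol and the calculation -44.3 kcal/mol: a gap of 0.8 kcal/mol, inside that rule's margin of 1.1 kcal/mol.

The class's rule on this step: -49.6 kcal/mol plus 5.6 kcal/mol gives -44.0 kcal/mol, 0.3 kcal/mol from the computed -44.3 kcal/mol, inside the class's margin of 0.6 kcal/mol; of the two the class's rule lands nearer.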